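`CC(=O)[C:5]#[N+:1][O-:7].O=C/[CH:3]=[CH:2]/c1ccco1`

Start with the ring of five atoms in which everything happens: C5, N1 and O7 from one molecule, C3 and C2 from the other. You can trace it yourself in the labelled reaction, `CC(=O)[C:5]#[N+:1][O-:7].O=C/[CH:3]=[CH:2]/c1ccco1>>CC(=O)[C:5]1=[N:1][O:7][C@@H:3](C=O)[C@@H:2]1c1ccco1`.

Look at the two starting molecules. The one with three reacting atoms is `CC(=O)[C:5]#[N+:1][O-:7]`. Its C5 carries an acetyl group and is drawn with a triple bond to N1; N1 bears a formal positive charge and O7 a formal negative one. The other molecule is `O=C/[CH:3]=[CH:2]/c1ccco1`. Its C2 holds a furyl ring, its C3 holds the aldehyde group, and the two carbons are joined by a double bond.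

What has to happen to reach `CC(=O)[C:5]1=[N:1][O:7][C@@H:3](C=O)[C@@H:2]1c1ccco1`? Two bonds form. C5-C2 is a new bond between carbons, and O7-C3 is a new bond between oxygen and carbon. The drawn structures also show that C5-N1 drops to a double bond and that C2-C3 drops to a single bond. In the product the formal charges on N1 and O7 are gone, and C2 and C3 have become stereocentres.

That leaves you with questions which the drawing alone cannot settle. How high is the climb? Where along the way does the transition state lie? And do the two new bonds close together, or one after the other?

Two conventions, and then we walk. On the energies: what follows is electronic energy at B3LYP-D3(BJ)/def2-SVP in the gas phase wherever nothing else is named, with each barrier counted from the complex of the two partners. On the bonds: by bond order is meant the Wiberg bond order in the IAO basis, by charge the IAO charge.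

Where do the atoms stand near the reactant end? Keep your eye on the two gaps that must close, from C5 across to C2 and from O7 across to C3. In the calculation, at 3% of the stretch of the path in which the bonds change the electronic energy at B3LYP-D3(BJ)/def2-SVP in the gas phase is 8.4 kcal/mol above the complex of the two partners, with C5-C2 at 2.51 Å (bond order 0.07), O7-C3 at 2.60 Å (0.04).

Now move on to the top of the profile and look at the same two gaps again. There, at 38% of that stretch the energy is 16.1 kcal/mol, with C5-C2 at 2.08 Å (bond order 0.38), O7-C3 at 2.28 Å (0.23). You have both points in front of you, so set the lengths and the bond orders side by side for yourself.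

How high is the top, then? The path's own level yields a 16.1 kcal/mol barrier in electronic energy above the complex of the two partners at B3LYP-D3(BJ)/def2-SVP in the gas phase. A second treatment of the same geometries returns an 18.2 kcal/mol barrier in electronic energy above the complex of the two partners at ωB97M-V/def2-TZVP//B3LYP-D3(BJ)/def2-SVP in the gas phase.

One question is still open, the one about sequence. Do the carbon-carbon link and the oxygen-carbon link take turns? Followed from the reactant end to the product end, along the path C5-C2 changes before O7-C3.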